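Start with the two molecules as drawn. One of them, `CC(=O)c1cccc([C:2]#[N+:7][S-:5])c1`, is a benzene ring with two groups on it: an acetyl group and, meta to that group, a linear chain of three atoms. C2 of the chain is bonded to the ring. N7 stands in the middle with a formal positive charge, and S5 stands at the free end with a formal negative charge. The acetyl group sits on its own ring carbon and is bonded to none of these three atoms. The partner, `[CH:9]#[C:4]Br`, is a carbon-carbon triple bond with two different ends: C4 bears the bromine and C9 bears a hydrogen.

How can these two molecules join? C2 and S5 must each find a carbon of the triple bond, and there are two ways to assign them. One way is `CC(=O)c1cccc([C:2]#[N+:7][S-:5])c1.Br[C:4]#[CH:9]>>CC(=O)c1cccc(-[c:2]2[n:7][s:5][cH:9][c:4]2Br)c1`. Here C2-C4 forms and S5-C9 forms, and the bromine-bearing carbon comes to stand beside the aryl-bearing carbon in `CC(=O)c1cccc(-c2nscc2Br)c1`. This is the substituted carbon at carbon path. The other way is `CC(=O)c1cccc([C:2]#[N+:7][S-:5])c1.Br[C:4]#[CH:9]>>CC(=O)c1cccc(-[c:2]2[n:7][s:5][c:4](Br)[cH:9]2)c1`. Here C2-C9 forms and S5-C4 forms, and the bromine-bearing carbon ends up bonded to sulfur in `CC(=O)c1cccc(-c2cc(Br)sn2)c1`. This is the substituted carbon at sulfur path. Each product holds a five-membered ring of three carbons, one nitrogen and one sulfur.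

Which assignment should meet the lower barrier? The forecaster reasoned that S5 would be the nucleophilic end of the chain and C2 the electrophilic end. It reasoned that the bromine would pull electron density from C4 and leave that carbon as the site a nucleophile should approach. It thought that C9 would keep density of its own and would suit C2. The forecaster expected that S5 would therefore meet C4 and C2 would meet C9. The forecaster expected that the substituted carbon at sulfur path would have the lower barrier. It reasoned that both paths would share the same distortion of the two molecules, and it guessed a definite gap between them.

Barriers are counted from the separated molecules; unless something else is named they are given in electronic energy, in the gas phase, at ωB97M-V/def2-TZVP//B3LYP-D3(BJ)/def2-SVP. On the order of the two paths, the blind forecast that the substituted carbon at sulfur path would have the lower barrier does not hold: the barrier in electronic energy above the separated molecules at ωB97M-V/def2-TZVP//B3LYP-D3(BJ)/def2-SVP in the gas phase on the substituted carbon at carbon path, 10.7 kcal/mol, is lower than that on the substituted carbon at sulfur path, 12.0 kcal/mol. The blind forecast of 2.5 kcal/mol for the gap by which the substituted carbon at sulfur path would lie below the other, both barriers taken in electronic energy above the separated molecules at ωB97M-V/def2-TZVP//B3LYP-D3(BJ)/def2-SVP in the gas phase, came out 3.8 kcal/mol too large.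

Where does that leave the two paths? The substituted carbon at carbon path is favoured over the substituted carbon at sulfur path, of the paths computed. In numbers, the barrier in electronic energy above the separated molecules at ωB97M-V/def2-TZVP//B3LYP-D3(BJ)/def2-SVP in the gas phase of the substituted carbon at carbon path lies 1.3 kcal/mol below that of the substituted carbon at sulfur path.

What do the two saddle points look like? By bond order is meant the Wiberg bond order in the IAO basis, by charge the IAO charge, at B3LYP-D3(BJ)/def2-SVP. Take the substituted carbon at carbon path. Its saddle point shows C2-C4 at 2.41 Å and S5-C9 at 2.67 Å at the transition state of the substituted carbon at carbon path. S5-C9 and C2-C4 are about equally far along at the transition state of the substituted carbon at carbon path. The two carbons of the former triple bond appear there as C4 with a charge of -0.23 e at the transition state of the substituted carbon at carbon path and C9 with a charge of -0.20 e.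

Now the substituted carbon at sulfur path. Its saddle point shows C2-C9 at 2.33 Å and S5-C4 at 2.78 Å at the transition state of the substituted carbon at sulfur path. At the transition state of the substituted carbon at sulfur path, C2-C9 and S5-C4 are about equally far along. The two carbons of the former triple bond appear there as C9 with a charge of -0.25 e at the transition state of the substituted carbon at sulfur path and C4 with a charge of -0.17 e.

And the two ends of the chain? The two paths are about the same in the charge on C2 and the charge on S5, all at the transition state. Where on the way do these saddle points come? The transition state is early in both paths.

What of the two ring products? The reaction energy in electronic energy between the separate, relaxed molecules of the two sides at ωB97M-V/def2-TZVP//B3LYP-D3(BJ)/def2-SVP in the gas phase on the substituted carbon at sulfur path, -91.7 kcal/mol, and that on the substituted carbon at carbon path, -91.3 kcal/mol, are about the same.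

A second pair of barriers completes the account. One path comes to a barrier of 6.9 kcal/mol in electronic energy above the separated molecules at B3LYP-D3(BJ)/def2-SVP in the gas phase on the substituted carbon at carbon path. The other has a barrier of 7.9 kcal/mol in electronic energy above the separated molecules at B3LYP-D3(BJ)/def2-SVP in the gas phase on the substituted carbon at sulfur path.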